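`CC(=O)OC[C:9](=[CH2:4])[CH2:3][S@@+:7](C)[CH2-:5]`

Which bonds change in this step, and how high is its barrier? The ring to look at has five atoms at the saddle point, S7, C3, C9, C4 and C5, and they are labelled in this reaction: `CC(=O)OC[C:9](=[CH2:4])[CH2:3][S@@+:7](C)[CH2-:5]>>CC(=O)OC[C:9]([CH2:4][CH2:5][S:7]C)=[CH2:3]`. As drawn, from left to right, this step is a [2,3]-sigmatropic rearrangement of an allylic sulfonium or ammonium ylide.

Start with the reactant. It is neutral overall and carries two formal charges: S7 holds the plus charge, and C5, a methylene carbon bonded to S7, holds the minus charge. S7 also bears a methyl group and is bonded to C3, a methylene carbon joined to C9. C9 is the middle carbon of the allyl unit. It has a double bond to the terminal methylene C4, and it bears a side chain, a methylene linked through oxygen to the acetyl group of an acetate ester. In this step C4-C5 forms and C3-S7 breaks, while C9-C3 rises to a double bond and C4-C9 drops to a single bond. The product is neutral at every atom: S7 is a sulfide sulfur, C5 now bears C4, and C3 is now a terminal methylene on C9.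

B3LYP-D3(BJ)/def2-SVP, gas phase, for energies, geometries and harmonic frequencies alike; in this class one molecule passes through the saddle point, and both barriers count from the reactant at its lowest located minimum. Vibrations keep half a quantum each even at absolute zero: the zero-point energy; its change on the way to the saddle point goes into the barrier. In electronic energy the barrier is 1.6 kcal/mol, with zero-point energy 1.0 kcal/mol: this step's correction comes to -0.6 kcal/mol. -0.9 kcal/mol is the median correction over 67 of the class's steps, and -1.5 kcal/mol to -0.6 kcal/mol holds four in five of them; the step told here lies at the upper end of that range. Expect a further step's barrier with zero-point energy to be its electronic barrier less 0.9 kcal/mol, with a margin of 0.6 kcal/mol, as in at least four of five counted steps of the class. Here: 0.7 kcal/mol with the median correction, 1.0 kcal/mol by the calculation: 0.3 kcal/mol apart, inside the margin.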